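A: Start with the drawn reactant, `C[n:3]1o[c:6](N)[cH:2][c:4]1=[O:8]`. It is a five-membered ring. N3 carries a methyl group and is bonded to the ring oxygen and to C4. C4 bears the carbonyl oxygen O8. C6 carries an amino group and sits between the ring oxygen and C2.

B: And the product?

A: `C[N:3]1O[C:6]1(N)[CH:2]=[C:4]=[O:8]`. N3 keeps its methyl group and the ring oxygen. N3-C4 breaks and N3-C6 forms, so a three-membered ring of N3, the oxygen and C6 closes. C6-C2 drops to a single bond, and C4-C2 rises to a double bond. The reacting atoms N3, C4, C2 and C6 make up a ring of four atoms at the saddle point.

B: What would one say from the structures alone?

A: The forecaster reasoned that N3-C4 is an amide-type bond with partial double-bond character, and mistook it for the strongest of those that change, though the C6-C2 double bond is stronger. It reasoned that losing N3-C4 also takes apart the cyclic conjugation of the ring. The product was thought to pay for a small ring and a cumulated ketene, with an amino group that could no longer donate into a pi system. The forecaster concluded that the step would be strongly uphill, with a high barrier and a late transition state.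

B: And the sequence?

A: The forecaster expected N3-C4 to go first, since N3 should not reach C6 at bonding distance while C4 still keeps it in the five-membered geometry. It pictured an opening stage and then a closing stage around the one transition state.

B: Conventions, before anything is quoted.

A: For energies, unless something else is named, an energy here is an electronic energy at B3LYP-D3(BJ)/def2-SVP in the gas phase, and a barrier is counted from the minimum at the reactant end of the path. For the bonds, by bond order is meant the Wiberg bond order in the IAO basis.

B: Then look at the middle of the path. Where do the two bonds of N3 stand there?

A: 50% into the stretch of the path in which the bonds change, the electronic energy at B3LYP-D3(BJ)/def2-SVP in the gas phase stands at 68.0 kcal/mol above the minimum at the reactant end of the path; N3-C6 is 2.08 Å long (bond order 0.14), N3-C4 is 2.33 Å long (0.30).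

B: Next I want the region around the top, with the same two distances.

A: 76% into that stretch the energy stands at 73.0 kcal/mol; N3-C6 is 1.83 Å long (bond order 0.50), N3-C4 is 2.62 Å long (0.07).

B: Which bond goes first, then?

A: The blind forecast that N3-C4 would change before N3-C6 along the path holds: along the path N3-C6 lags behind N3-C4.

B: Is there a pause between opening and closing?

A: On the course of the path, the forecast that the path would run in two stages does not hold: along the path the bonds change in one stage.

B: Where does the saddle point lie?

A: The transition state lies at 69% of the stretch of the path in which the bonds change. The blind forecast that the transition state would be late holds: judged by how far the bond changes have come, the transition state is late.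

B: How high is it?

A: The path's top corresponds to a 74.1 kcal/mol barrier in electronic energy above the minimum at the reactant end of the path at B3LYP-D3(BJ)/def2-SVP in the gas phase. A single-point energy on the same geometries yields a 72.5 kcal/mol barrier in electronic energy above the minimum at the reactant end of the path at ωB97M-V/def2-TZVP//B3LYP-D3(BJ)/def2-SVP in the gas phase.

B: And the height against what was said beforehand?

A: The blind forecast of 52.0 kcal/mol for the barrier in electronic energy above the minimum at the reactant end of the path at B3LYP-D3(BJ)/def2-SVP in the gas phase came out 22.1 kcal/mol too low.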